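`CS(=O)(=O)[N:7]=[N+:1]=[N-:2].CCO[CH:3]=[CH2:5]`

Question: how high is the barrier of the step below, and on which choices does the quoted number rest?

On the azide, the methylsulfonyl group sits on N7, next to N1, which carries the formal positive charge; N2 at the end of the chain carries the formal negative charge. On the alkene, the ethoxy group sits on C3 through its oxygen, and C5 is a methylene end. The step as drawn is `CS(=O)(=O)[N:7]=[N+:1]=[N-:2].CCO[CH:3]=[CH2:5]>>CCO[C@@H:3]1[N:2]=[N:1][N:7](S(C)(=O)=O)[CH2:5]1`.

As drawn, from left to right, this step is a 1,3-dipolar cycloaddition of an azide to an alkene.

Two bonds form, N7-C5 and N2-C3. N7-N1 drops to a single bond, and C5-C3 drops to a single bond. The product holds a five-membered ring of C3, N2, N1, N7 and C5, with the ethoxy group still on C3 and the methylsulfonyl group still on N7.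

Three questions remain open. How high is the saddle point? From which starting point is it counted? How does the number change with the level of theory?

For the answer, unless something else is named, an energy here is an electronic energy at ωB97M-V/def2-TZVP on geometries from B3LYP-D3(BJ)/def2-SVP in the gas phase and a barrier is counted from the separated molecules. On this convention the calculation gives a 24.2 kcal/mol barrier in electronic energy above the separated molecules at ωB97M-V/def2-TZVP//B3LYP-D3(BJ)/def2-SVP in the gas phase.

The same saddle point has a second starting point, and from there the answer is a 26.1 kcal/mol barrier in electronic energy above the complex of the two partners at ωB97M-V/def2-TZVP//B3LYP-D3(BJ)/def2-SVP in the gas phase. For the geometry's own level, counted from the complex of the two partners the barrier in electronic energy at B3LYP-D3(BJ)/def2-SVP in the gas phase is 4.6 kcal/mol higher than counted from the separated molecules. Keep basis-set superposition in mind: with a double-zeta basis, partners that sit close use each other's basis functions, so the complex and the saddle point both come out a few kcal/mol too low relative to the separated molecules.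

The next question concerns the method alone, with the structures held fixed. Side by side, the barrier in electronic energy above the separated molecules in the gas phase, always with the saddle point and the minima on both sides as optimised at B3LYP-D3(BJ)/def2-SVP, comes to 17.3 kcal/mol at B3LYP-D3(BJ)/def2-SVP, 26.6 kcal/mol at M06-2X/def2-TZVP, 26.1 kcal/mol at ωB97X-D/def2-TZVP and 24.2 kcal/mol at ωB97M-V/def2-TZVP. Two of these levels can be set directly against the level of the geometries. Set against B3LYP-D3(BJ)/def2-SVP, M06-2X/def2-TZVP//B3LYP-D3(BJ)/def2-SVP raises the barrier, counted from the separated molecules, by 9.3 kcal/mol; both barriers are in electronic energy in the gas phase. In the second comparison, set against B3LYP-D3(BJ)/def2-SVP, ωB97X-D/def2-TZVP//B3LYP-D3(BJ)/def2-SVP raises the barrier, counted from the separated molecules, by 8.8 kcal/mol; both barriers are in electronic energy in the gas phase.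

Where does the step lead once the ring has closed? The path has a reaction energy of -24.7 kcal/mol in electronic energy between the minima at the two ends of the path at ωB97M-V/def2-TZVP//B3LYP-D3(BJ)/def2-SVP in the gas phase. It also has a reaction energy of -19.1 kcal/mol in electronic energy between the minima at the two ends of the path at B3LYP-D3(BJ)/def2-SVP in the gas phase.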